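`Cl[C:5]1=[CH:3]C[CH:6]=[CH:7]1.NC(=O)[CH:2]=[CH2:1]`

Six carbon atoms, C1, C2, C6, C7, C5 and C3, make up the ring of reacting atoms at the saddle point, and every bond that changes lies in it. The diene `Cl[C:5]1=[CH:3]C[CH:6]=[CH:7]1` is a five-membered carbocycle that bears chlorine on C5; its two double bonds, C3-C5 and C7-C6, are joined through C5-C7, and a methylene group links C3 to C6. The alkene `NC(=O)[CH:2]=[CH2:1]` carries a primary amide group on C2, while C1 is a methylene end. In the product `NC(=O)[C@@H:2]1[C@@H:6]2C[C@@H:3]([C:5](Cl)=[CH:7]2)[CH2:1]1` two new bonds are drawn. C3-C1 forms at the end of the diene next to the carbon with chlorine. C6-C2 forms at the other end and ties C6 to the carbon with the amide group. C3-C5 drops to a single bond, C7-C6 drops to a single bond, and C1-C2 drops to a single bond. C5-C7 rises to a double bond, so chlorine ends on the remaining double bond of a bicyclic skeleton in which the methylene group of the diene has become a bridge. The diene is held s-cis by its own ring, and the saddle point located is the exo one.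

How high is the climb from the two free molecules to this saddle point, and how does the number depend on the level at which the energy is evaluated? A convention is needed before any energy is quoted: what follows is electronic energy at B3LYP-D3(BJ)/def2-SVP in the gas phase wherever nothing else is named, with each barrier counted from the separated molecules. The saddle point and the minima on both sides were optimised at that level, and every other level enters as a single-point energy on those structures.

The shifts are taken in turn, starting with the level nearest in name to the geometry's own. In electronic energy in the gas phase, the change from B3LYP-D3(BJ)/def2-SVP to B3LYP/def2-SVP//B3LYP-D3(BJ)/def2-SVP raises the barrier, counted from the separated molecules, by 9.5 kcal/mol. For the next level, in electronic energy in the gas phase, the change from B3LYP-D3(BJ)/def2-SVP to M06-2X/6-311+G(d,p)//B3LYP-D3(BJ)/def2-SVP raises the barrier, counted from the separated molecules, by 3.6 kcal/mol. With the third, in electronic energy in the gas phase, the change from B3LYP-D3(BJ)/def2-SVP to PBE0-D3(BJ)/def2-TZVP//B3LYP-D3(BJ)/def2-SVP moves the barrier, counted from the separated molecules, by 0.5 kcal/mol, which counts as about the same. The last two levels carry one name and two basis sets. In electronic energy in the gas phase, the change from B3LYP-D3(BJ)/def2-SVP to ωB97X-D/def2-SVP//B3LYP-D3(BJ)/def2-SVP raises the barrier, counted from the separated molecules, by 4.1 kcal/mol. In electronic energy in the gas phase, the change from B3LYP-D3(BJ)/def2-SVP to ωB97X-D/def2-TZVP//B3LYP-D3(BJ)/def2-SVP raises the barrier, counted from the separated molecules, by 8.0 kcal/mol.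

What, then, are the barriers themselves? In the calculations, the barrier in electronic energy above the separated molecules in the gas phase, always with the saddle point and the minima on both sides as optimised at B3LYP-D3(BJ)/def2-SVP, comes to 5.8 kcal/mol at B3LYP-D3(BJ)/def2-SVP, 15.4 kcal/mol at B3LYP/def2-SVP, 9.5 kcal/mol at M06-2X/6-311+G(d,p), 6.4 kcal/mol at PBE0-D3(BJ)/def2-TZVP, 9.9 kcal/mol at ωB97X-D/def2-SVP and 13.8 kcal/mol at ωB97X-D/def2-TZVP.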